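`COc1ccc([CH:4]=[N+:1]=[N-:7])cc1.c1coc([C:5]#[CH:3])c1`

We vary one position, the group on C5, and we try four groups there: 2-furyl, oxazol-2-yl, cyanomethyl and 3-furyl. Let us put the reaction on the board with the 2-furyl group: `COc1ccc([CH:4]=[N+:1]=[N-:7])cc1.c1coc([C:5]#[CH:3])c1>>COc1ccc([C@H:4]2[N:1]=[N:7][CH:3]=[C:5]2c2ccco2)cc1`. The diazo compound `COc1ccc(C=[N+]=[N-])cc1` is the same in all four members. The alkyne changes from member to member: `C#Cc1ccco1`, `C#Cc1ncco1`, `C#CCC#N` and `C#Cc1ccoc1`.

What do the four share? Two bonds form, C4-C5 and N7-C3. The diazo carbon C4 bonds to the inner alkyne carbon C5, and the end nitrogen N7 bonds to the terminal alkyne carbon C3. At the transition state the reacting atoms form a ring of five atoms. In the drawn product, C4-N1 drops to a single bond, and C3-C5 drops from a triple to a double bond.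

Now what differs. The varied group stands directly on C5, a reacting atom, in every member. Three of the groups join C5 through a carbon of a five-membered ring. In the 2-furyl group that carbon is bonded to the ring oxygen. In the 3-furyl group one ring carbon lies between it and the ring oxygen. In the oxazol-2-yl group it stands between the ring oxygen and the ring nitrogen. The cyanomethyl group is the one chain among them: a methylene carbon on C5, with the cyano group on that methylene.

How high is the climb for each member, and what moves along with it? We need one convention on the board before any energy: unless the sentence names something else, read every energy as electronic energy at ωB97M-V/def2-TZVP on geometries from B3LYP-D3(BJ)/def2-SVP in the gas phase and every barrier as measured from the separated molecules. In rising order of the barrier in electronic energy above the separated molecules at ωB97M-V/def2-TZVP//B3LYP-D3(BJ)/def2-SVP in the gas phase: the oxazol-2-yl member, 10.0 kcal/mol; the cyanomethyl member, 11.6 kcal/mol; the 2-furyl member, 13.0 kcal/mol; the 3-furyl member, 15.2 kcal/mol. The spread comes to a range of 5.2 kcal/mol between the lowest and the highest value of the barrier in electronic energy above the separated molecules at ωB97M-V/def2-TZVP//B3LYP-D3(BJ)/def2-SVP in the gas phase in the series.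

Now the whole reaction, from the separate molecules to the closed ring. The calculation gives a reaction energy of -58.6 kcal/mol in electronic energy between the separate, relaxed molecules of the two sides at ωB97M-V/def2-TZVP//B3LYP-D3(BJ)/def2-SVP in the gas phase for the oxazol-2-yl member. Beside it we write a reaction energy of -57.6 kcal/mol in electronic energy between the separate, relaxed molecules of the two sides at ωB97M-V/def2-TZVP//B3LYP-D3(BJ)/def2-SVP in the gas phase for the 2-furyl member. Next comes a reaction energy of -56.7 kcal/mol in electronic energy between the separate, relaxed molecules of the two sides at ωB97M-V/def2-TZVP//B3LYP-D3(BJ)/def2-SVP in the gas phase for the cyanomethyl member. The fourth entry is a reaction energy of -55.6 kcal/mol in electronic energy between the separate, relaxed molecules of the two sides at ωB97M-V/def2-TZVP//B3LYP-D3(BJ)/def2-SVP in the gas phase for the 3-furyl member. Does the reaction energy go along with the barrier here?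

Among the four members, in every pair that differs in both, the lower barrier in electronic energy above the separated molecules at ωB97M-V/def2-TZVP//B3LYP-D3(BJ)/def2-SVP in the gas phase goes with the lower reaction energy between the separate, relaxed molecules of the two sides; in two further pairs the barrier differs though the reaction energy does not.

Next we look at the new bond on the carbon that carries the group. The optimised structures have C4-C5 measuring 2.27 Å at the transition state of the oxazol-2-yl member and C4-C5 measuring 2.26 Å at the transition state of the cyanomethyl member. On the other side of the board we have C4-C5 measuring 2.30 Å at the transition state of the 2-furyl member and C4-C5 measuring 2.31 Å at the transition state of the 3-furyl member. And the C4-C5 distance at the transition state, does it go along with the barrier?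

Among the four members, in every pair that differs in both, the lower barrier in electronic energy above the separated molecules at ωB97M-V/def2-TZVP//B3LYP-D3(BJ)/def2-SVP in the gas phase goes with the shorter C4-C5 distance at the transition state; in three further pairs the barrier differs though that distance does not.

Now the bond orders. We fix their meaning on the board: the charges are IAO charges and the bond orders are of Wiberg's kind, in the IAO basis, at B3LYP-D3(BJ)/def2-SVP. How far has the reaction come at its saddle point? The transition state is early in all four members. The two furyl members carry the same ring, joined to C5 through different ring carbons, and we set them side by side. In the computed 2-furyl structure, C4-C5 stands at 27% of its change in bond order at the transition state of the 2-furyl member, and N7-C3 stands at 25% of its change in bond order. For the other furyl group, C4-C5 stands at 26% of its change in bond order at the transition state of the 3-furyl member, and N7-C3 stands at 29% of its change in bond order. Taking that pair of bonds as the calculation does, at the transition state of the 3-furyl member, N7-C3 and C4-C5 are about equally far along.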